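The step is drawn as `COC(=O)[C:3]1=[CH:11][C@@H:5]2[C:9](=O)[O:10][C@H:8]1[CH:7]=[C:6]2CO>>COC(=O)[c:3]1[cH:11][cH:5][c:6](CO)[cH:7][cH:8]1.O=[C:9]=[O:10]`. On the left, C5 carries one hydrogen and is bonded to the carbonyl carbon C9, to C11 and to C6, and C6 bears the hydroxymethyl group. C8 carries one hydrogen and is bonded to the ring oxygen O10, to C7 and to C3, and C3 bears the methyl ester group. The step drawn here, read from left to right, is a retro-Diels-Alder loss of carbon dioxide from the bicyclic adduct of a 2-pyrone and an alkyne. The reactant is a bicyclic lactone with C5 and C8 as its bridgeheads, joined by three bridges of two atoms each. One bridge is the lactone unit, in which C9 is bonded to O10 and also holds the carbonyl oxygen. The second consists of C11 and C3, joined by a double bond, with a hydrogen on C11. The third consists of C6 and C7, also joined by a double bond, with a hydrogen on C7. The right side holds two molecules. One is carbon dioxide, made up of C9, O10 and the carbonyl oxygen of the lactone. The other is a methyl benzoate whose benzene ring is built from C3, C11, C5, C6, C7 and C8, with the ester group on C3 and the hydroxymethyl group on C6, opposite each other across the ring. Two bonds break: C5-C9 and C8-O10. O10-C9 rises to a double bond. C5-C11, C5-C6, C3-C8 and C8-C7, single bonds on the left, gain double-bond character in the benzene ring. C11-C3 and C6-C7, double bonds on the left, become bonds of that same ring. The comparison is of electronic energies in the gas phase; both levels are run on one set of geometries, from B3LYP-D3(BJ)/def2-SVP; by reaction energy is meant the difference between the separate, relaxed molecules of the two sides. From B3LYP-D3(BJ)/def2-SVP to B3LYP-D3(BJ)/def2-TZVP this step's reaction energy goes from -46.3 kcal/mol to -51.1 kcal/mol; that is a shift of -4.8 kcal/mol. Over 367 counted steps of this class, the same change of level shifts the reaction energy by -5.2 kcal/mol in the median, by -6.1 kcal/mol to -4.8 kcal/mol in eight of ten; this step is among those counted and lies at the upper end of that span. On a further step of the class, its reaction energy at B3LYP-D3(BJ)/def2-SVP less 5.2 kcal/mol stands for the one at B3LYP-D3(BJ)/def2-TZVP, give or take 0.9 kcal/mol, that span's farthest reach from its median; it is the shift's spread that the margin measures: how near either level comes to the true value is another matter. Applied to this step, the rule turns -46.3 kcal/mol into -51.5 kcal/mol (less 5.2 kcal/mol); the value computed at B3LYP-D3(BJ)/def2-TZVP is -51.1 kcal/mol, 0.4 kcal/mol away, inside the margin. On the same geometries the more reliable ωB97M-V/def2-TZVP gives this step a reaction energy of -42.6 kcal/mol.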